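The open-chain reactant `C[C:1](=[C:3]=O)/[CH:8]=[C:6](\N)O` is a chain of four carbon atoms, C3, C1, C8 and C6. C3 is the carbonyl carbon of a ketene unit and is drawn with a double bond to C1. C1 carries a methyl group and is joined to C8, which bears a single hydrogen atom. C8 is drawn with a double bond to C6, and C6 carries both an amino group and a hydroxyl group. In the product `C[C:1]12[C:3](=O)[CH:8]1[C:6]2(N)O` the same four carbon atoms make up two fused three-membered rings that share the C1-C8 edge. Two new bonds are needed for this. C8-C3 forms, and C6-C1 forms. The drawn double bonds between C1 and C3 and between C6 and C8 appear as single bonds in the product, and the reacting atoms form a ring of four atoms at the transition state.

What would one anticipate from these drawings alone? The forecaster reasoned that the amino and hydroxyl groups on C6 would push electron density toward C8. It reasoned that the ketene carbon C3 would be the site open to attack. C8 was therefore expected to bond to C3 at the outset, and the forecaster pictured negative charge collecting at C1 and positive charge at C6. Only then, in the forecaster's view, would C1 reach across to C6 and close the cage. The forecaster concluded that the path would pass one saddle point yet run in two stages. The forecaster judged that the bicyclic product would lie above the open reactant, so it expected a late transition state. The forecaster thought that the donor groups would ease the climb, but it still expected the barrier to be steep.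

Two conventions are needed for following the path. Throughout, by bond order is meant the Wiberg bond order in the IAO basis. For the energies, energies are given in electronic energy at B3LYP-D3(BJ)/def2-SVP in the gas phase, unless something else is named, and a barrier is counted from the minimum at the reactant end of the path.

The place to look near the reactant end is the pair of distances across the chain: at 25% of the stretch of the path in which the bonds change the electronic energy at B3LYP-D3(BJ)/def2-SVP in the gas phase is 35.7 kcal/mol above the minimum at the reactant end of the path, with C6-C1 at 2.42 Å (bond order 0.05), C8-C3 at 1.84 Å (0.45). On the sequence of the two closures, the blind forecast that C8-C3 would change before C6-C1 along the path holds: along the path C6-C1 lags behind C8-C3. On the form of the path, the forecast that the path would run in two stages does not hold: the path has a single stage.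

Where along this stretch does the saddle point lie? According to the calculation, the transition state lies at 76% of the stretch of the path in which the bonds change. On its position, the blind forecast that the transition state would be late holds: judged by how far the bond changes have come, the transition state is late.

The height of that saddle point is the next question. The calculation gives a barrier of 42.9 kcal/mol in electronic energy above the minimum at the reactant end of the path at B3LYP-D3(BJ)/def2-SVP in the gas phase. Single-point energies on the same geometries give a barrier of 43.8 kcal/mol in electronic energy above the minimum at the reactant end of the path at ωB97M-V/def2-TZVP//B3LYP-D3(BJ)/def2-SVP in the gas phase. On the height, the blind forecast of 42.0 kcal/mol for the barrier in electronic energy above the minimum at the reactant end of the path at B3LYP-D3(BJ)/def2-SVP in the gas phase came out 0.9 kcal/mol too low, which counts as a hit.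

What remains is the state of the two ring bonds at the product end of the stretch, where at 99% of the stretch of the path in which the bonds change the electronic energy at B3LYP-D3(BJ)/def2-SVP in the gas phase is 34.3 kcal/mol above the minimum at the reactant end of the path, with C6-C1 at 1.58 Å (bond order 0.84), C8-C3 at 1.47 Å (0.99).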